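Groups on and next to the reacting atoms, as drawn: `C/[N:6]=[N+:8](\C)[N-:4]C(=O)C(F)(F)F.C[C:7]#[CH:1]>>C[N:6]1[N:8](C)[N:4](C(=O)C(F)(F)F)[CH:1]=[C:7]1C`. As drawn, from left to right, this step is a 1,3-dipolar cycloaddition of an azimine to an alkyne.

Left molecule, the azimine: a chain of three nitrogens, N6, N8 and N4. N6 is one end of the chain. It carries a methyl group and is double-bonded to N8. N8 is the middle atom, with a methyl group of its own and the formal plus charge. N4 is the other end, joined to N8 by a single bond. It has the formal minus charge and carries a trifluoroacetyl group: the carbonyl carbon stands directly on N4, and that carbon in turn bears a trifluoromethyl group. One end of the chain therefore has a methyl group, the other an acyl group.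

Right molecule, propyne: C7 and C1 are the two carbons of the triple bond. C7 is the internal one and carries a methyl group. C1 is the terminal one and carries a hydrogen.

The ends of the nitrogen chain pair with the ends of the triple bond, and two bonds form. N6-C7 forms, joining the methyl-bearing nitrogen to the methyl-bearing alkyne carbon. N4-C1 forms, joining the acyl-bearing nitrogen to the terminal carbon. N8 takes on no new bond. As drawn, nothing breaks. N6-N8 drops to a single bond, and C7-C1 drops from a triple bond to a double bond.

New in the product is a five-membered ring of three nitrogens and two carbons, with the formal charges gone.

Electronic energies in the gas phase, barriers from the separated molecules; both levels on geometries from B3LYP-D3(BJ)/def2-SVP. At B3LYP-D3(BJ)/def2-SVP this step's barrier is 8.3 kcal/mol, at B3LYP-D3(BJ)/def2-TZVP 13.4 kcal/mol: a move by +5.1 kcal/mol. Over 255 steps of the class, computed alike, that change has a median of +5.2 kcal/mol; its middle eight tenths run from +3.7 kcal/mol to +6.3 kcal/mol: this step lies inside that span. What to allow for on a next step of this class computed alike: 1.5 kcal/mol around the barrier at B3LYP-D3(BJ)/def2-SVP with the class's median added, as in eight of ten or more of these steps. For this step the sum is 13.5 kcal/mol and the barrier at B3LYP-D3(BJ)/def2-TZVP 13.4 kcal/mol: 0.1 kcal/mol apart, within the allowance.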